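Rings first. Molecule A, `Clc1cccc[c:1]1-[c:7]1nnc(Cc2c[nH]c3ccccc23)[n:5][c:2]1-[c:3]1[c:4](Cl)ccc[cH:8]1`, has a six-membered triazine at its centre, with a chlorophenyl ring on C7 and a second chlorophenyl ring on C2, joined through C2-C3. Its triazine also carries an indole through a methylene link. Molecule B, `Cc1ccc(C)[n:11]1-[c:16]1c(C)c(C(=O)NC2CCCCC2)[n:9][n:14]1-[c:12]1[c:10]([Cl:13])cc(Cl)c[c:15]1Cl`, has a five-membered pyrazole at its centre, with a trichlorophenyl ring on N14, joined through N14-C12. Its pyrazole also carries a methyl group, a cyclohexyl amide and a dimethylpyrrole.

Each shows a turn about the bond that joins two aromatic rings, through the flat form. I compare the two axes. Both end at a benzene ring carbon, C3 in one and C12 in the other. The opposite end differs: a ring carbon of the triazine in molecule A, a ring nitrogen of the pyrazole in molecule B. Both geometries and energies come from a neural network potential named OrbMol v2.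

I walk through molecule A now. Around C2-C3 of molecule A, N5 is bare, C7 bears an aryl ring, C8 bears a hydrogen and C4 bears a chlorine. I swing the chlorophenyl ring through the plane of the triazine. In the flat form of molecule A C7 lines up with C8, and N5 with C4. Where C7 of molecule A passes C8, C1···H8 closes to 2.19 Å at the top. The potential was built to copy ωB97M-V/def2-TZVPD. The angle between the two ring planes of molecule A moves from about 55° through 6° at the top to about 75°. C1-C7 of molecule A turns as well on the way. Values are gas-phase electronic energy, counted from the starting form. I write down a saddle point 11.4 kcal/mol above the start for molecule A. A single starting conformer stands behind each barrier. The step of molecule A ends 1.9 kcal/mol above its start.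

Now the pyrazole. Next to the axis of molecule B, C16 bears an aryl ring, N9 is bare, C15 bears a chlorine and C10 bears a chlorine. I take the trichlorophenyl ring through the plane of that five-membered ring. Going through the plane brings C16 of molecule B past C10 and N9 past C15. On the edge where C16 of molecule B faces C10, the closest contact at the top is N11···Cl13 at 2.80 Å. The twist of one ring against the other of molecule B goes from about 70° at the outset to 5° at the top and to about 70° at the finish. The group joined through C16-N11 of molecule B turns as well. The walk gives a 24.6 kcal/mol barrier for molecule B. One saddle point was computed per molecule, and more may exist. The end of molecule B lies at 0.1 kcal/mol against the start, which counts as level.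

Molecule B has the higher barrier, 13.2 kcal/mol above that of molecule A. I look back at the drawings: the neighbour on C7 is a chlorophenyl ring, the neighbour on C16 is a dimethylpyrrole, and the far ends carry an indole in one and a cyclohexyl amide in the other. The molecules differ in more than the groups next to the axis.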